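What happens in this step, how high is its barrier, and what margin do I keep on a further reaction of its class?

Look first at the groups on the reacting atoms in `[OH+]=C([CH:6]=[CH2:7])/[CH:9]=[CH:2]/[c:5]1ccc(Cl)cc1>>OC1=[CH:9][C@H:2]([c:5]2ccc(Cl)cc2)[CH2:7][CH+:6]1`. The step drawn here, read from left to right, is a Nazarov cyclisation.

The reactant is a ketone protonated on oxygen, drawn with the positive formal charge on that oxygen. The carbonyl carbon carries no label here, and it holds two alkenyl arms. One arm is a vinyl group: C6 is bonded to the carbonyl carbon and bears one hydrogen, and C7 is the methylene end, bearing two hydrogens and no other group. The other arm is drawn as a trans alkene: C9 is bonded to the carbonyl carbon and bears one hydrogen, while C2 bears one hydrogen and an aryl group, joined through C5. That aryl group is a phenyl ring with a chlorine para to C5. C2 therefore carries a ring substituent, and C7 carries none.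

Now count along the chain from C7 through C6, the carbonyl carbon and C9 to C2. That makes five carbons, so joining the two ends closes a five-membered ring. One bond forms, C7-C2, between the ends of the two arms. C7-C6 drops to a single bond, and C9-C2 drops to a single bond.

What is new in the product is a five-membered carbocycle made of C2, C7, C6, C9 and the oxygen-bearing carbon. That carbon now holds a neutral hydroxyl group and a double bond to C9. C2 is a stereocentre bearing one hydrogen and the aryl group, C7 is a ring methylene, and C6 bears one hydrogen and the positive formal charge.

Both barriers count from the reactant at its lowest located minimum, at B3LYP-D3(BJ)/def2-SVP in the gas phase, with geometries and harmonic frequencies of that level; in this class one molecule passes through the saddle point. Vibrations keep half a quantum each even at absolute zero: the zero-point energy; its change on the way to the saddle point goes into the barrier. The barrier goes from 28.5 kcal/mol in electronic energy to 27.7 kcal/mol with zero-point energy: by -0.8 kcal/mol. 133 reactions counted for the class: a median correction of -0.8 kcal/mol, four in five between -1.0 kcal/mol and -0.5 kcal/mol. Taking 0.8 kcal/mol off the electronic barrier of each of these reactions gave the one with zero-point energy to within 0.3 kcal/mol in at least four cases in five: the margin to keep. 28.5 kcal/mol less 0.8 kcal/mol leaves 27.7 kcal/mol; computed: 27.7 kcal/mol; the gap, 0.0 kcal/mol, lies inside the margin.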